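The ring of atoms in which the bonds change can be picked out of the drawn reaction, `C/[N:2]=[N+:6](\C)[N-:9]c1cc(F)cc(F)c1.Br[C:8]#[CH:1]>>C[N:2]1[N:6](C)[N:9](c2cc(F)cc(F)c2)[CH:1]=[C:8]1Br`: it has five members, N2, N6 and N9 from the molecule with three nitrogens in a row, C8 and C1 from the molecule with the triple bond.

As drawn, from left to right, this step is a 1,3-dipolar cycloaddition of an azimine to an alkyne.

What are the two molecules on the reactant side? The azimine is an open chain of the three nitrogens, drawn with a double bond between N2 and N6, a formal positive charge on N6 and a formal negative charge on N9. The alkyne is bromoacetylene, whose triple bond joins C8 and C1.

What stands on the product side? There is one molecule, a neutral ring in which the three nitrogens in a row are closed by the two carbons. No atom of it bears a formal charge.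

Which bonds are new, and which are gone? Two bonds are new, each joining the azimine to the alkyne. N2-N6 drops to a single bond, and C8-C1 drops to a double bond. No bond is drawn as broken.

Which end of the azimine meets which end of the alkyne? N2, which bears a methyl group, forms its new bond to C8, which bears the bromine. N9, which bears a phenyl ring with two fluorine atoms, both meta to N9, forms its new bond to C1, which bears the hydrogen. The middle nitrogen, N6, bears the second methyl group.

The geometries, the harmonic frequencies and the energies all come from one level, B3LYP-D3(BJ)/def2-SVP in the gas phase; both reaction energies are taken between the separate, relaxed molecules of the two sides, the reactant side's energy being taken off the product side's; the class is one in which two molecules become one; free energies are for ideal gases at 298.15 K, each species at 1 atm. This step has an electronic reaction energy of -61.2 kcal/mol; in free energy it stands at -45.8 kcal/mol: a correction of +15.4 kcal/mol. +12.8 kcal/mol is the entropy term by itself: two freely moving molecules have become one, which trades translation and rotation for vibration; the remaining +2.6 kcal/mol of the correction comes from zero-point energy and thermal enthalpy. Leaving the class aside and counting all 22,021 computed steps in which two molecules become one, none larger than 28 non-hydrogen atoms, the correction has a median of +18.1 kcal/mol, and four in five lie between +16.1 kcal/mol and +19.7 kcal/mol; a step of an unknown class can go by this: add 18.1 kcal/mol to its electronic reaction energy, give or take 2.0 kcal/mol. The margin is too narrow for some kinds of joining, though, whose correction is only about 15 kcal/mol. +17.3 kcal/mol is the median correction of 413 counted steps of this one class; four in five of them lie from +15.5 kcal/mol to +18.9 kcal/mol; this step's own correction lies under that range. The finer rule puts the reaction energy in free energy of a further step of the class at its electronic reaction energy plus 17.3 kcal/mol, margin 1.8 kcal/mol, as far as that range reaches from the median; a margin here is on the correction alone, not on the reaction energy's own accuracy. For this step the count of molecules alone leads to -43.1 kcal/mol, the calculation to -45.8 kcal/mol: a gap of 2.7 kcal/mol, outside the count's margin of 2.0 kcal/mol. By the class's median, -61.2 kcal/mol plus 17.3 kcal/mol, the estimate for this step is -43.9 kcal/mol: a gap of 1.9 kcal/mol to the computed -45.8 kcal/mol, outside the class's margin of 1.8 kcal/mol; here the class's rule comes nearer.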